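`CS[C:7](=[S:1])[O:8][C@@:5]1(C2CCC2)CC[CH2:6]1>>CS[C:7]([SH:1])=[O:8].C1CC([C:5]2=[CH:6]CC2)C1`

`COC(OC)[C@:5]1([O:8][C:7](SC)=[S:1])CC[CH2:6]1>>COC(OC)[C:5]1=[CH:6]CC1.CS[C:7](=[O:8])[SH:1]`

As drawn, from left to right, either reaction is a Chugaev elimination.

One group is all that separates the two structures: on C5, the cyclobutyl member has a cyclobutyl ring where the dimethoxymethyl member has a carbon bearing two methoxy groups and one hydrogen. Everything else is shared. Each molecule is a xanthate ester of a tertiary cyclobutanol: C5 is a carbon of a four-membered ring, and it holds O8, which leads to C7. C7 carries a double bond to the sulfur S1 and a methylthio group. Next to C5 in the ring stands C6, a methylene carbon, and H6 is one of its two hydrogens.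

The bond changes are the same in both reactions. The H6-C6 bond breaks and the H6-S1 bond forms. C5-O8 breaks. C6-C5 rises to a double bond, O8-C7 rises to a double bond, and C7-S1 drops to a single bond. The reacting atoms form a ring of six atoms: S1, C7, O8, C5, C6 and H6. The changed group sits directly on C5, an atom that loses its bond to O8, and none of the group's own bonds breaks.

Each reaction gives two products. One is common to both: C7 keeps its methylthio group and now holds O8 as a carbonyl oxygen and S1 as a thiol sulfur bearing the former H6. The other is a cyclobutene with its double bond between C5 and C6, still carrying the cyclobutyl ring or the dimethoxymethyl group on C5.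

No lower barrier is named where the two lie within 1.0 kcal/mol; a barrier means, for both members, the height above the reactant at its lowest located minimum; all barriers here are electronic energies from one level, B3LYP-D3(BJ)/def2-SVP; the geometries come from the gas phase for both media. In the gas phase the barrier is 30.7 kcal/mol for the cyclobutyl member and 34.6 kcal/mol for the dimethoxymethyl member: the cyclobutyl member has the lower barrier, by 3.9 kcal/mol. The barriers in a conductor-like polarizable continuum model of toluene are 28.9 kcal/mol for the cyclobutyl member and 34.0 kcal/mol for the dimethoxymethyl member, a gap of 5.1 kcal/mol with the cyclobutyl member as the lower. With the change of medium the cyclobutyl member's barrier moves by -1.8 kcal/mol and the dimethoxymethyl member's by -0.6 kcal/mol; taken as the dimethoxymethyl member's barrier less the cyclobutyl member's, the gap is +3.9 kcal/mol in the gas phase and +5.1 kcal/mol in the conductor-like model of toluene, a move of 1.2 kcal/mol. Over 75 counted pairs, made of 92 reactions of this class, 0.8 kcal/mol is the median size of a barrier's move and 0.3 kcal/mol that of a gap's; eight of ten gaps move by 0.6 kcal/mol or less; where the gap is called in the gas phase, in 56 pairs, the order holds in the conductor-like model of toluene in 51, turns in none and is too close to call in 5; this pair is among those counted. For a further pair of this class, the gap in the conductor-like model of toluene is estimated as the gap in the gas phase, plus or minus 0.6 kcal/mol in eight cases of ten; a barrier by itself moves by 0.8 kcal/mol in the median, at least twice as far as a gap (0.3 kcal/mol); how true the continuum model is lies outside these numbers. This pair's own move of the gap, 1.2 kcal/mol, lies beyond the 0.6 kcal/mol that covers eight cases of ten; the order of the two holds, with the cyclobutyl member the lower in the gas phase as in the conductor-like model of toluene.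

How often such an estimate holds was counted on some computed cases of the class; for further cases it may hold less often.

B3LYP-D3(BJ)/def2-SVP puts the gas-phase barriers too low: on the same geometries ωB97M-V/def2-TZVP gives 37.5 kcal/mol for the cyclobutyl member and 41.6 kcal/mol for the dimethoxymethyl member.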